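Start with the drawings, before any energy comes in. In `C=C[N:3]=[N+:2]=[N-:9]` a vinyl group sits on N3, N2 stands in the middle of the azide, and N9 at its end carries nothing at all. In `COC(OC)[C:1]#[CH:6]` the triple bond runs between C6, which carries only hydrogen, and C1, which carries the dimethoxymethyl group. What has to happen? Each end of the azide must bond to one carbon of the triple bond. Two new bonds form. The product is a ring of five atoms, three nitrogens and two carbons.

You can pair the ends in two ways, and that is the fork. On the substituted carbon at terminal nitrogen path, `C=C[N:3]=[N+:2]=[N-:9].COC(OC)[C:1]#[CH:6]>>C=C[n:3]1[n:2][n:9][c:1](C(OC)OC)[cH:6]1`, N3-C6 forms and N9-C1 forms, which gives `C=Cn1cc(C(OC)OC)nn1`. On the substituted carbon at substituted nitrogen path, `C=C[N:3]=[N+:2]=[N-:9].COC(OC)[C:1]#[CH:6]>>C=C[n:3]1[n:2][n:9][cH:6][c:1]1C(OC)OC`, N3-C1 forms and N9-C6 forms, which gives `C=C[n:3]1[n:2][n:9][cH:6][c:1]1C(OC)OC`. Read the two products and you see the difference: in one the vinyl group and the dimethoxymethyl group stand on neighbouring ring atoms, N3 and C1, and in the other C6 lies between them.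

From the structures alone, what would you expect? The forecaster reasoned that joining C1 to N3 would put the two groups side by side in the forming ring. It argued that the other pairing would keep them apart. It thought that the two oxygens would polarise the triple bond and leave C6 the more electron-poor end. It reasoned that the substituted nitrogen should prefer C6 and that the terminal N9 should suit C1. The forecaster expected that the substituted carbon at terminal nitrogen path would have the lower barrier, and it guessed a size for the gap.

Energies are given in electronic energy at ωB97M-V/def2-TZVP//B3LYP-D3(BJ)/def2-SVP in the gas phase and a barrier is counted from the separated molecules, unless something else is named. The blind forecast that the substituted carbon at terminal nitrogen path would have the lower barrier does not hold: the barrier in electronic energy above the separated molecules at ωB97M-V/def2-TZVP//B3LYP-D3(BJ)/def2-SVP in the gas phase on the substituted carbon at terminal nitrogen path, 19.6 kcal/mol, is higher than that on the substituted carbon at substituted nitrogen path, 17.3 kcal/mol. On the size of the gap, the blind forecast of 1.5 kcal/mol for the gap by which the substituted carbon at terminal nitrogen path would lie below the other, both barriers taken in electronic energy above the separated molecules at ωB97M-V/def2-TZVP//B3LYP-D3(BJ)/def2-SVP in the gas phase, came out 3.8 kcal/mol too large.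

Now walk up to each transition state. How far have the new bonds come? To follow them you need a measure: the bond orders are of Wiberg's kind, in the IAO basis and the charges are IAO charges, at B3LYP-D3(BJ)/def2-SVP. Take the substituted carbon at terminal nitrogen path. There N3-C6 stands at 22% of its change in bond order at the transition state of the substituted carbon at terminal nitrogen path, and N9-C1 stands at 23% of its change in bond order. At the transition state of the substituted carbon at terminal nitrogen path, N9-C1 and N3-C6 are about equally far along. Now the other path. Here N3-C1 stands at 20% of its change in bond order at the transition state of the substituted carbon at substituted nitrogen path, and N9-C6 stands at 23% of its change in bond order. N9-C6 and N3-C1 are about equally far along at the transition state of the substituted carbon at substituted nitrogen path. What about the position of these saddle points along the way? The transition state is early in both paths.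

Back at the fork, the substituted carbon at substituted nitrogen path is favoured over the substituted carbon at terminal nitrogen path, of the paths computed. The barrier in electronic energy above the separated molecules at ωB97M-V/def2-TZVP//B3LYP-D3(BJ)/def2-SVP in the gas phase of the substituted carbon at terminal nitrogen path lies 2.3 kcal/mol above that of the substituted carbon at substituted nitrogen path.

And the charges at the two saddle points? The two paths are about the same in the charge on N3 and the charge on N9, all at the transition state. On the carbons of the triple bond you find a charge of -0.05 e on C1 at the transition state of the substituted carbon at terminal nitrogen path beside a charge of -0.17 e on C6. On the same two carbons of the other path you find a charge of -0.02 e on C1 at the transition state of the substituted carbon at substituted nitrogen path beside a charge of -0.20 e on C6.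

Do the two products differ in energy? The reaction energy in electronic energy between the separate, relaxed molecules of the two sides at ωB97M-V/def2-TZVP//B3LYP-D3(BJ)/def2-SVP in the gas phase on the substituted carbon at substituted nitrogen path, -75.3 kcal/mol, and that on the substituted carbon at terminal nitrogen path, -75.2 kcal/mol, are about the same.

Last, set the two barriers side by side once more. The barrier in electronic energy above the separated molecules at B3LYP-D3(BJ)/def2-SVP in the gas phase on the substituted carbon at terminal nitrogen path, 13.3 kcal/mol, is higher than that on the substituted carbon at substituted nitrogen path, 10.3 kcal/mol.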